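At the top of this step, how much is left of the one bond that has to break? Let us put the reaction on the board: `CC(=O)OC1(OC(C)=O)C[C:9]([C:8](=[O:2])[O-:6])([N+:3](=[O:10])[O-:7])C1>>CC(=O)OC1(OC(C)=O)C[C:9](=[N+:3]([O-:10])[O-:7])C1.[C:8](=[O:2])=[O:6]`. The step drawn here, read from left to right, is a loss of carbon dioxide from a nitroacetate anion.

We read the left side slowly. The reactant holds a four-membered carbon ring, and one ring carbon carries two acetoxy groups. Across the ring stands C9, which bears a carboxylate through C8 and a nitro group through N3. On the right, C8-C9 is gone and carbon dioxide has left, while the ring stays whole. C9-N3 rises to a double bond, O6-C8 rises to a double bond, and N3-O10 drops to a single bond.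

So we have three questions for the saddle point. How long is the breaking bond there? Which end of it takes up the electrons? What has happened around N3 by then?

We start with the stretch. The optimised reactant has C8-C9 at 1.58 Å at the reactant end of the path, and the transition state has C8-C9 at 2.31 Å at the transition state. The bond orders are of Wiberg's kind, in the IAO basis and the charges are IAO charges, at B3LYP-D3(BJ)/ma-def2-SVP (with p functions on hydrogen). The transition state holds C8-C9 with a bond order of 0.20 at the transition state. C8-C9 stands at 77% of its change in bond order.

Now we look at the two ends of that bond. At the carboxylate end we find C8 with a charge of 0.52 e at the reactant end of the path and C8 with a charge of 0.63 e at the transition state. At the ring end we find C9 with a charge of 0.01 e at the reactant end of the path and C9 with a charge of -0.07 e at the transition state.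

Next we turn to the neighbours. The ring carbon and the nitrogen show C9-N3 with a bond order of 1.27. The nitro oxygens show N3-O10 with a bond order of 1.27 and N3-O7 with a bond order of 1.26. In the departing unit we read O6-C8 with a bond order of 1.81 and C8-O2 with a bond order of 1.81.

Where does this point lie between the two ends? The saddle point is late, and the path runs in one stage.

How high is the climb, then? Energies are given in electronic energy at ωB97M-V/def2-TZVP//B3LYP-D3(BJ)/ma-def2-SVP (with p functions on hydrogen) in a conductor-like polarizable continuum model of water and a barrier is counted from the minimum at the reactant end of the path, unless something else is named; the geometries were optimised in that medium too. The calculation gives a 19.1 kcal/mol barrier above the minimum at the reactant end of the path, in electronic energy at ωB97M-V/def2-TZVP//B3LYP-D3(BJ)/ma-def2-SVP (with p functions on hydrogen) in a conductor-like polarizable continuum model of water. And where does the step end? It ends with a reaction energy that comes to 13.1 kcal/mol between the minima at the two ends of the path, in electronic energy at ωB97M-V/def2-TZVP//B3LYP-D3(BJ)/ma-def2-SVP (with p functions on hydrogen) in a conductor-like polarizable continuum model of water.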